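`COC(=O)C[C:9]#[C:6][CH2:5][O:8][S@@:7](=O)c1ccccc1`

What does the group on C9 do to the climb when C5-O8 gives way to C9-S7?

One member, drawn in full, shows the change: `COC(=O)C[C:9]#[C:6][CH2:5][O:8][S@@:7](=O)c1ccccc1>>COC(=O)C[C:9](=[C:6]=[CH2:5])[S@:7](=O)(c1ccccc1)=[O:8]`. All four members run this same step. C9-S7 forms and C5-O8 breaks, and at the transition state the reacting atoms form a ring of five atoms. C6-C5 rises to a double bond, and O8-S7 rises to a double bond. C9-C6 is a triple bond in the reactant and a double bond in the product. Read from the drawing, C9, C6 and C5 end as a chain joined by two double bonds, with C5 as a methylene end. S7 ends up carrying two oxygens, its phenyl ring and C9.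

What, then, differs from member to member? The group on C9 differs, and it sits directly on the carbon that takes up the new bond to S7. The four reactants are `COC(=O)C[C:9]#[C:6][CH2:5][O:8][S@@:7](=O)c1ccccc1` with the (methoxycarbonyl)methyl group, `O=[S@@:7]([O:8][CH2:5][C:6]#[C:9]c1c(F)c(F)c(F)c(F)c1F)c1ccccc1` with the pentafluorophenyl group, `CC(C)[C:9]#[C:6][CH2:5][O:8][S@:7](=O)c1ccccc1` with the isopropyl group and `O=[S@:7]([O:8][CH2:5][C:6]#[C:9]c1ccccc1)c1ccccc1` with the phenyl group. Two of these groups reach C9 through a saturated carbon: (methoxycarbonyl)methyl through a methylene that bears the ester group, and isopropyl through a carbon that bears two methyl groups. The other two, pentafluorophenyl and phenyl, reach C9 through a carbon of a six-membered ring. In pentafluorophenyl, the five remaining ring carbons each bear fluorine. The phenyl ring on S7 stands in all four reactants, and the phenyl member carries a second such ring on C9.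

How high is the climb for each of them? Unless something else is named, an energy here is an electronic energy at ωB97M-V/def2-TZVP on geometries from B3LYP-D3(BJ)/def2-SVP in the gas phase, and a barrier is counted from the minimum at the reactant end of the path. In rising order of the barrier in electronic energy above the minimum at the reactant end of the path at ωB97M-V/def2-TZVP//B3LYP-D3(BJ)/def2-SVP in the gas phase: the (methoxycarbonyl)methyl member, 25.3 kcal/mol, and the pentafluorophenyl member, 25.8 kcal/mol, and the phenyl member, 25.8 kcal/mol, about the same; the isopropyl member, 31.1 kcal/mol. The series spans a range of 5.8 kcal/mol between the lowest and the highest value of the barrier in electronic energy above the minimum at the reactant end of the path at ωB97M-V/def2-TZVP//B3LYP-D3(BJ)/def2-SVP in the gas phase in the series.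

Does the reaction energy change from member to member as well? The structure with the ester group comes out with a reaction energy of -15.6 kcal/mol in electronic energy between the minima at the two ends of the path at ωB97M-V/def2-TZVP//B3LYP-D3(BJ)/def2-SVP in the gas phase for the (methoxycarbonyl)methyl member. The ring bearing fluorine goes with a reaction energy of -13.0 kcal/mol in electronic energy between the minima at the two ends of the path at ωB97M-V/def2-TZVP//B3LYP-D3(BJ)/def2-SVP in the gas phase for the pentafluorophenyl member. For the group with two methyls, the calculation has a reaction energy of -11.9 kcal/mol in electronic energy between the minima at the two ends of the path at ωB97M-V/def2-TZVP//B3LYP-D3(BJ)/def2-SVP in the gas phase for the isopropyl member. The last reactant drawn above ends with a reaction energy of -12.7 kcal/mol in electronic energy between the minima at the two ends of the path at ωB97M-V/def2-TZVP//B3LYP-D3(BJ)/def2-SVP in the gas phase for the phenyl member.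

Now the transition states themselves, and what the two drawn bonds look like there. Bond orders are Wiberg bond orders in the IAO basis, at B3LYP-D3(BJ)/def2-SVP. The transition state is central in all four members.

How long is the breaking bond at that point? In rising order of the length of C5-O8 at the transition state: the (methoxycarbonyl)methyl member, 1.62 Å, and the pentafluorophenyl member, 1.62 Å, and the phenyl member, 1.63 Å, about the same; the isopropyl member, 1.91 Å. Turning to the new bond, the optimised structures have C9-S7 measuring 1.97 Å at the transition state of the (methoxycarbonyl)methyl member and C9-S7 measuring 1.93 Å at the transition state of the pentafluorophenyl member. The same bond shows C9-S7 measuring 2.33 Å at the transition state of the isopropyl member, beside C9-S7 measuring 1.94 Å at the transition state of the phenyl member.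

How much of its change in bond order has the new bond made at the saddle point? In rising order of the share of its change in bond order that C9-S7 has made at the transition state: the isopropyl member, 41%; the (methoxycarbonyl)methyl member, 78%; the phenyl member, 86%, and the pentafluorophenyl member, 89%, about the same.

And the bond that breaks? In rising order of the share of its change in bond order that C5-O8 has made at the transition state: the (methoxycarbonyl)methyl member, 27%, and the phenyl member, 28%, and the pentafluorophenyl member, 29%, about the same; the isopropyl member, 52%.

Within a single member, how do the two bonds stand against each other? In the calculation, C9-S7 is further along than C5-O8 at the transition state of the (methoxycarbonyl)methyl member, and C9-S7 is further along than C5-O8 at the transition state of the pentafluorophenyl member. Likewise, at the transition state of the phenyl member, C9-S7 is further along than C5-O8.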